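`C[C:6]#[N+:4][O-:9].O=C1C=CC(=O)[CH:10]=[C:1]1Cl`
`C[C:6]#[N+:4][O-:9].O=C1C=C(Cl)C(=O)[CH:2]=[CH:3]1`

Look at what is drawn. On one side you have acetonitrile oxide, `C[C:6]#[N+:4][O-:9]`: a methyl group sits on C6, N4 stands in the middle, and O9 ends the chain. On the other side you have a six-membered ring with two carbonyl groups and one chlorine, `O=C1C=CC(=O)C(Cl)=C1`. The ring has two carbon-carbon double bonds. In one of them, C1 bears the chlorine and its neighbour C10 bears a hydrogen. In the other, C2 and C3 each bear a hydrogen. All four of these carbons stand next to a carbonyl carbon, and the carbonyl carbon beside C2 is also bonded to the chlorine-bearing carbon.

How can the two molecules meet? C6 and O9 must each find one end of a double bond, and that gives four paths. Path 1 forms C6-C3 and O9-C2. Path 2 uses the same double bond with the ends swapped, forming C6-C2 and O9-C3. Path 3 forms C6-C1 and O9-C10, and path 4 forms C6-C10 and O9-C1. At the transition state the reacting atoms form a ring of five atoms on every path.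

What would you expect from the structures alone? The forecaster reasoned that the electron-poor quinone would draw on the filled orbital of the dipole. The forecaster argued that chlorine would stand in the way of the approaching dipole, and that paths 3 and 4 would therefore lie above paths 1 and 2. Path 4 would put the small oxygen on C1 and C6 on the open position C10. Path 3 would force the new carbon-carbon bond onto the chlorinated carbon, and the forecaster judged that it would have the highest barrier. The forecaster thought that the pull of chlorine would sharpen the neighbouring carbonyl, and that C3, beta to that carbonyl, would be the more electrophilic end of its double bond. The forecaster took path 1 to match this polarization, with path 2 expected slightly above it, but this reasoning mistakes C6 for the nucleophilic end, which in a nitrile oxide is the oxygen.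

Barriers are counted from the separated molecules; unless something else is named they are given in electronic energy, in the gas phase, at ωB97M-V/def2-TZVP//B3LYP-D3(BJ)/def2-SVP. The blind forecast that the barriers would rise in the order path 1, path 2, path 4 and path 3 holds as far as the calculation tells them apart: in rising order of the barrier in electronic energy above the separated molecules at ωB97M-V/def2-TZVP//B3LYP-D3(BJ)/def2-SVP in the gas phase: path 1, 7.6 kcal/mol, and path 2, 7.7 kcal/mol, and path 4, 8.5 kcal/mol, about the same; path 3, 10.4 kcal/mol.

What about the two paths that share the chlorine-free double bond? In the calculation, the barrier in electronic energy above the separated molecules at ωB97M-V/def2-TZVP//B3LYP-D3(BJ)/def2-SVP in the gas phase of path 2 and that of path 1 lie 0.1 kcal/mol apart, which counts as about the same, and path 1 and path 2 lie too close to name a winner. Now bring in path 4: the barrier in electronic energy above the separated molecules at ωB97M-V/def2-TZVP//B3LYP-D3(BJ)/def2-SVP in the gas phase of path 4 and that of path 1 lie 0.9 kcal/mol apart, which counts as about the same. Path 3 comes in here: the barrier in electronic energy above the separated molecules at ωB97M-V/def2-TZVP//B3LYP-D3(BJ)/def2-SVP in the gas phase of path 3 lies 2.8 kcal/mol above that of path 1. Across all four paths the calculation spans a range of 2.8 kcal/mol between the lowest and the highest value of the barrier in electronic energy above the separated molecules at ωB97M-V/def2-TZVP//B3LYP-D3(BJ)/def2-SVP in the gas phase in the series.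

How far has each path come at its saddle point? Bond orders are Wiberg bond orders in the IAO basis and charges are IAO charges, at B3LYP-D3(BJ)/def2-SVP. The transition state is early in all four paths. Take the paths one at a time. The two forming bonds have made 31% of their change in bond order on average at the transition state of path 1, alongside a synchronicity of 0.88 at the transition state of path 1. Then, the two forming bonds have made 31% of their change in bond order on average at the transition state of path 2, alongside a synchronicity of 0.92 at the transition state of path 2. Turning on, the two forming bonds have made 29% of their change in bond order on average at the transition state of path 4, alongside a synchronicity of 0.73 at the transition state of path 4. There you can ask how the two new bonds stand to each other: at the transition state of path 4, O9-C1 is less advanced than C6-C10. To complete the set, the two forming bonds have made 33% of their change in bond order on average at the transition state of path 3, alongside a synchronicity of 0.94 at the transition state of path 3.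

What do the ring carbons under attack carry? The calculation has -0.20 e on C3 at the transition state of path 1 and -0.13 e on C2. Beside these stand -0.20 e on C2 at the transition state of path 2 and -0.13 e on C3. On the chlorine-bearing double bond you find -0.20 e on C10 at the transition state of path 4 and -0.02 e on C1. With the ends swapped there, you find -0.08 e on C1 at the transition state of path 3 and -0.13 e on C10.

And the products? In rising order of the reaction energy in electronic energy between the separate, relaxed molecules of the two sides at ωB97M-V/def2-TZVP//B3LYP-D3(BJ)/def2-SVP in the gas phase: path 4, -43.7 kcal/mol; path 1, -41.7 kcal/mol, and path 2, -41.3 kcal/mol, about the same; path 3, -38.5 kcal/mol.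

One last set of barriers remains. The calculation also has a barrier on path 1 of 2.8 kcal/mol in electronic energy above the separated molecules at B3LYP-D3(BJ)/def2-SVP in the gas phase. Beside it stands a barrier on path 2 of 3.1 kcal/mol in electronic energy above the separated molecules at B3LYP-D3(BJ)/def2-SVP in the gas phase. Then comes a barrier on path 4 of 3.7 kcal/mol in electronic energy above the separated molecules at B3LYP-D3(BJ)/def2-SVP in the gas phase. The set closes with a barrier on path 3 of 5.8 kcal/mol in electronic energy above the separated molecules at B3LYP-D3(BJ)/def2-SVP in the gas phase.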